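`CO[C:4](=O)[C@@:2]1(C)[CH:8]=[CH:6][CH:7]=[C:3]1OC(F)(F)F`

Study notes, one step on a substituted cyclopentadiene. Start with what sits where. The five-membered ring holds C2, C8, C6, C7 and C3. C2 is the quaternary ring carbon: it carries a methyl group and the ester group, and C4 is the carbonyl carbon of that ester. One ring neighbour of C2 is C3, which bears the trifluoromethoxy group; the other is C8, which bears a hydrogen. As drawn, C8 and C6 are doubly bonded, and so are C7 and C3. Here is the step as drawn: `CO[C:4](=O)[C@@:2]1(C)[CH:8]=[CH:6][CH:7]=[C:3]1OC(F)(F)F>>CO[C:4](=O)[C@@H:8]1[C:2](C)=[C:3](OC(F)(F)F)[CH:7]=[CH:6]1`

As drawn, from left to right, this step is a [1,5]-sigmatropic shift of an acyl group around a cyclopentadiene ring.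

C4-C8 forms and C4-C2 breaks. C2-C3 rises to a double bond, C6-C7 rises to a double bond, and C8-C6 and C7-C3 each drop to a single bond. On the right-hand side C8 carries the ester group and a hydrogen, while C2 keeps its methyl group and C3 its trifluoromethoxy group, so those two groups share one double bond.

From the structures alone, one would expect a single bridged transition state with C4 partially bonded to C2 and C8 at once. The forecaster reasoned that the migrating carbon could accept some electron density from the ring, and it concluded that the barrier should sit well below that of a plain alkyl group. The better-substituted diene on the right should make the step downhill, and that should put the transition state near the middle of the path. A C4 bridging both ring carbons should give neither bond a lead, so the two should change together in one continuous motion. The path should then run in a single stage with no intermediate.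

One convention first: the setting, unless another is named: electronic energy, B3LYP-D3(BJ)/def2-SVP, the gas phase, with a barrier measured from the minimum at the reactant end of the path. Likewise, by bond order is meant the Wiberg bond order in the IAO basis, by charge the IAO charge.

Where does the transition state lie? The transition state lies at 43% of the stretch of the path in which the bonds change. Look at C4 and its two partners, C2 and C8: once 43% of the stretch of the path in which the bonds change lies behind, the electronic energy at B3LYP-D3(BJ)/def2-SVP in the gas phase has come to 26.4 kcal/mol above the minimum at the reactant end of the path; C4-C8 measures 1.89 Å (bond order 0.43), C4-C2 measures 1.89 Å (0.43).

The climb comes out as a barrier of 28.1 kcal/mol at ωB97M-V/def2-TZVP//B3LYP-D3(BJ)/def2-SVP in the gas phase, in electronic energy, above the minimum at the reactant end of the path. Beside it stands a barrier of 26.4 kcal/mol at B3LYP-D3(BJ)/def2-SVP in the gas phase, in electronic energy, above the minimum at the reactant end of the path. The blind forecast of 26.0 kcal/mol for the barrier in electronic energy above the minimum at the reactant end of the path at B3LYP-D3(BJ)/def2-SVP in the gas phase turned out 0.4 kcal/mol too low, which counts as a hit.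

For the place of the saddle point, the blind forecast that the transition state would be central holds: judged by how far the bond changes have come at the transition state, 49% on average (under 40% early, over 60% late), the transition state is central; the per cent of the stretch says where it lies on the way, which is another measure.

Do the two bonds at C4 change together or one after the other? The blind forecast that the two bonds would change together along the path is left without a verdict here. Bond by bond, C4-C8 reaches half of its change at 46% of the stretch of the path in which the bonds change, and C4-C2 reaches half of its change at 41% of that stretch.

The blind forecast that the path would run in one stage holds: along the path the bonds change in one stage.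

Back to C4 and its two partners: once 97% of the stretch of the path in which the bonds change lies behind, the electronic energy at B3LYP-D3(BJ)/def2-SVP in the gas phase has come to 4.7 kcal/mol above the minimum at the reactant end of the path; C4-C8 measures 1.56 Å (bond order 0.88), C4-C2 measures 2.29 Å (0.05).

From the point at 97% of that stretch the energy has 9.3 kcal/mol yet to fall to the minimum at the product end of the path. The calculation gives a reaction energy of -4.6 kcal/mol at B3LYP-D3(BJ)/def2-SVP in the gas phase, in electronic energy, between the minima at the two ends of the path.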